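Here is the step as drawn, and you begin with the groups on and next to its reacting atoms: `CO[C:5]1=[CH:7][CH2:3][CH2:8][CH:11]=[C:4]1C.O=C1OC(=O)[CH:13]=[CH:10]1>>CO[c:5]1[cH:7][cH:3][cH:8][cH:11][c:4]1C.O=C1OC(=O)[CH2:13][CH2:10]1`. The step drawn here, read from left to right, is a transfer of two hydrogens from a dihydroarene to an alkene, drawn as one step.

Which atoms give up the hydrogens? The molecule on the left is a six-membered carbon ring in which C3 and C8 are neighbouring methylene groups. H3 sits on C3 and H8 on C8. Next to C3 stands C7, a ring carbon with one hydrogen, doubly bonded to C5, and C5 carries the methoxy group. Next to C8 stands C11, also with one hydrogen, doubly bonded to C4, and C4 carries the methyl group. A single bond joins C4 to C5.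

Which atoms take the hydrogens up? The partner is a five-membered anhydride ring in which C10 and C13 are doubly bonded to each other. Each of them bears one hydrogen and a carbonyl carbon of the ring.

Now the bonds. H3-C3 and C8-H8 break, while H3-C10 and H8-C13 form. C10-C13 drops to a single bond. C3-C8, C3-C7, C8-C11 and C4-C5 gain double-bond character, and C5-C7 and C11-C4 give up double-bond character. What is new in the products? The carbon ring is now a benzene ring, with one hydrogen each on C3 and C8, and in the anhydride C10 and C13 are methylene groups.

The two barriers told here count from the separated molecules; in this class two molecules meet at the saddle point; all at B3LYP-D3(BJ)/def2-SVP in the gas phase, the geometries and harmonic frequencies too. No vibration is ever at rest; what all of them keep at absolute zero is the zero-point energy, and its change enters the barrier. -2.9 kcal/mol: that is the correction of this step, whose barrier is 13.0 kcal/mol in electronic energy and 10.1 kcal/mol with zero-point energy. 50 of this class's steps give a median correction of -3.1 kcal/mol; their middle four fifths span -3.6 kcal/mol to -2.4 kcal/mol; the step told here lies inside that range. A margin of 0.7 kcal/mol around the electronic barrier less 3.1 kcal/mol took in at least four in five of these steps: keep it for a further step. Checked on this step itself: 9.9 kcal/mol from the rule, 10.1 kcal/mol from the calculation, a distance of 0.2 kcal/mol, inside the margin. B3LYP-D3(BJ)/def2-SVP puts this step's electronic barrier too low: on the same geometries ωB97M-V/def2-TZVP gives 26.5 kcal/mol.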